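How do I read this step off its structures, atom by atom?

Start with the groups on and next to the atoms that react, in the step as drawn: `[F:6][C:8][F:1].COC(OC)[C:5]#[C:4]c1ccccc1>>COC(OC)[C:5]1=[C:4](c2ccccc2)[C@@:8]1([F:6])[F:1]`. The step drawn here, read from left to right, is an addition of a singlet carbene to an alkyne (a cyclopropene forms).

On the left stand two molecules. One is difluorocarbene, a lone carbon, C8, that bears the fluorines F6 and F1 and has no bond to any other carbon. The other is an alkyne whose triple bond joins C5 and C4. At C4 sits a phenyl ring, attached through one of its ring carbons. At C5 sits a different group: an acetal carbon that bears two methoxy groups and one hydrogen. The two oxygens of that group stand one carbon away from C5; neither is bonded to it.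

On the right stands one molecule, a cyclopropene. Two bonds form, C8-C5 and C8-C4, and both end at the former carbene carbon. These new bonds close a ring of three carbons, C8, C5 and C4. C5-C4 is a ring bond and is drawn double, where the alkyne has it triple; that is the one change of a drawn bond between atoms already joined. No atom leaves, and no pair of atoms that is bonded on the left is drawn apart on the right. Both fluorines stand on C8, the ring carbon that has no part in the C5-C4 double bond.

A reaction energy here is the product side's energy less the reactant side's, taken between the separate, relaxed molecules of the two sides; the level is B3LYP-D3(BJ)/def2-SVP in the gas phase, for geometries and harmonic frequencies too; in this class two molecules become one. For this step the calculation gives a reaction energy of -61.5 kcal/mol in electronic energy and of -57.6 kcal/mol with zero-point energy: its correction is +3.9 kcal/mol. Zero-point energy is what vibrations hold even at absolute zero; where two molecules join, part of their translation and rotation turns into new vibrations, which add to the product side's zero-point energy. Class aside, over 22,029 computed steps in which two molecules become one, none larger than 28 non-hydrogen atoms, around a median of +4.5 kcal/mol, four in five of the corrections lie from +3.4 kcal/mol to +5.6 kcal/mol; for a similar step of a class not counted here: add 4.5 kcal/mol to its electronic reaction energy; margin 1.1 kcal/mol. That count is mostly of cycloadditions, though, and a whole class of any kind can lie outside its margin. Set apart as this class, 239 counted steps show a median correction of +3.7 kcal/mol, with +3.4 kcal/mol to +3.9 kcal/mol for four in five; this step lies at the upper end of that range. The class's rule gives a further step's reaction energy with zero-point energy as its electronic reaction energy plus 3.7 kcal/mol, give or take 0.3 kcal/mol (how far that range reaches from its median); such a margin covers the correction alone and says nothing of how accurate either reaction energy is. For this step the count of molecules alone leads to -57.0 kcal/mol, the calculation to -57.6 kcal/mol: a gap of 0.6 kcal/mol, inside the count's margin of 1.1 kcal/mol. By the class's median, -61.5 kcal/mol plus 3.7 kcal/mol, the estimate for this step is -57.8 kcal/mol: a gap of 0.2 kcal/mol to the computed -57.6 kcal/mol, inside the class's margin of 0.3 kcal/mol; here the class's rule comes nearer. B3LYP-D3(BJ)/def2-SVP puts this step's electronic reaction energy too low: on the same geometries ωB97M-V/def2-TZVP gives -54.2 kcal/mol.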